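Start with the two molecules as drawn. The first is bromonitrile oxide, `Br[C:5]#[N+:4][O-:8]`. Bromine sits on C5, C5 is triple-bonded to N4, and N4 carries O8. The drawing puts a positive charge on N4 and a negative charge on O8. The second molecule is `O=C(C1CC1)[CH:1]=[CH2:2]`. Its C2 is a bare methylene end, doubly bonded to C1. C1 carries one hydrogen and the carbonyl carbon of a ketone, and the far side of that ketone carries a cyclopropyl ring.

Which end meets which? The oxide offers C5 and O8, the alkene offers C1 and C2, so two pairings exist. On the path named substituted carbon at carbon, C5-C1 forms and O8-C2 forms: `Br[C:5]#[N+:4][O-:8].O=C(C1CC1)[CH:1]=[CH2:2]>>O=C(C1CC1)[C@H:1]1[C:5](Br)=[N:4][O:8][CH2:2]1`. On the path named substituted carbon at oxygen, C5-C2 forms and O8-C1 forms: `Br[C:5]#[N+:4][O-:8].O=C(C1CC1)[CH:1]=[CH2:2]>>O=C(C1CC1)[C@@H:1]1[O:8][N:4]=[C:5](Br)[CH2:2]1`. Both products hold a five-membered ring of C5, N4, O8 and the two alkene carbons, with a double bond drawn between C5 and N4 and bromine still on C5. One product sets the ketone-bearing C1 beside C5, and the other sets it beside O8.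

What should separate the two pairings? The forecaster reasoned that C5 should form its bond at the terminal C2, away from the ketone on C1. The forecaster thought that O8 would tolerate the substituted C1 well. The forecaster reasoned that bromine should lower the empty orbital of the oxide. That orbital was expected to have its largest lobe on C5 and to meet the largest lobe of the filled alkene orbital on C2. The forecaster reasoned that the ketone would support negative character building at C1 and, mistakenly, that this would suit O8 arriving there; O8 is the nucleophilic end of the oxide, which positive character would suit instead. The forecaster expected that the substituted carbon at oxygen path would have the lower barrier. The forecaster guessed a size for that gap as well.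

The level is ωB97M-V/def2-TZVP//B3LYP-D3(BJ)/def2-SVP in the gas phase and the energies are given in electronic energy, unless something else is named; a barrier is counted from the separated molecules. The blind forecast that the substituted carbon at oxygen path would have the lower barrier holds: the barrier in electronic energy above the separated molecules at ωB97M-V/def2-TZVP//B3LYP-D3(BJ)/def2-SVP in the gas phase on the substituted carbon at oxygen path, 6.5 kcal/mol, is lower than that on the substituted carbon at carbon path, 8.1 kcal/mol. On the size of the gap, the blind forecast of 2.0 kcal/mol for the gap by which the substituted carbon at oxygen path would lie below the other, both barriers taken in electronic energy above the separated molecules at ωB97M-V/def2-TZVP//B3LYP-D3(BJ)/def2-SVP in the gas phase, came out 0.4 kcal/mol too large, which counts as a hit.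

In the calculation, the barrier in electronic energy above the separated molecules at ωB97M-V/def2-TZVP//B3LYP-D3(BJ)/def2-SVP in the gas phase of the substituted carbon at oxygen path lies 1.6 kcal/mol below that of the substituted carbon at carbon path, and the substituted carbon at oxygen path is favoured over the substituted carbon at carbon path, of the paths computed.

What do the two transition states look like? At each of them the reacting atoms form a ring of five atoms, and the ketone's carbonyl group is s-cis to the reacting C1-C2 double bond. Bond orders are Wiberg bond orders in the IAO basis, at B3LYP-D3(BJ)/def2-SVP.

How far have the new bonds come on the substituted carbon at carbon path? The optimised structure has C5-C1 at 2.32 Å and O8-C2 at 2.24 Å at the transition state of the substituted carbon at carbon path. The two forming bonds have made 25% of their change in bond order on average. At the transition state of the substituted carbon at carbon path, O8-C2 and C5-C1 are about equally far along.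

The other saddle point has C5-C2 at 2.24 Å and O8-C1 at 2.48 Å at the transition state of the substituted carbon at oxygen path. The two forming bonds have made 21% of their change in bond order on average.

Now the two side by side. On the balance between the forming bonds, the synchronicity at the transition state of the substituted carbon at oxygen path, 0.76, is smaller than that at the transition state of the substituted carbon at carbon path, 0.96. As for the progress of those bonds, the mean share of their change in bond order that the two forming bonds have made at the transition state of the substituted carbon at carbon path, 25%, and that at the transition state of the substituted carbon at oxygen path, 21%, are about the same, and the transition state is early in both paths.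

What of the products? The reaction energy in electronic energy between the separate, relaxed molecules of the two sides at ωB97M-V/def2-TZVP//B3LYP-D3(BJ)/def2-SVP in the gas phase on the substituted carbon at carbon path, -55.2 kcal/mol, is higher than that on the substituted carbon at oxygen path, -57.9 kcal/mol.

The closing comparison returns to the barriers: the barrier in electronic energy above the separated molecules at B3LYP-D3(BJ)/def2-SVP in the gas phase on the substituted carbon at oxygen path, 1.6 kcal/mol, is lower than that on the substituted carbon at carbon path, 3.4 kcal/mol.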